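Question: for the step `[H]/[N:6]=[C:7]1/N=C[C-:3]=[O+:8]1>>C1=N[C:7]23[C:3]1([NH:6]2)[O:8]3`, how high is the barrier at each of the levels applied to one optimised set of stationary points, and how does the number move from one level to the next?

At the saddle point the reacting atoms form a ring of three atoms, made up of C3, N6 and C7. The reactant `[H]/[N:6]=[C:7]1/N=C[C-:3]=[O+:8]1` is a five-membered ring in which the oxygen O8 carries a formal positive charge and its neighbour C3 a formal negative charge. C7, the other neighbour of O8 in that ring, bears an imine nitrogen N6 outside the ring, and N6 holds a hydrogen. In the product `C1=N[C:7]23[NH:6][C:3]12[O:8]3` two new bonds are drawn. C7-C3 forms, which joins two carbons that both sit next to O8, so a three-membered ring with oxygen closes. C3-N6 forms, so a second three-membered ring closes, this one with nitrogen. In the same step C3-O8 drops to a single bond and C7-N6 drops to a single bond, and the formal charges are gone.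

Every energy needs a stated convention, and here the level is B3LYP-D3(BJ)/def2-SVP in the gas phase and the energies are given in electronic energy, unless something else is named; a barrier is counted from the minimum at the reactant end of the path. The geometries of the saddle point and of the minima on both sides come from that level, and each other level is a single point on them. How high is the climb at each level? The calculation gives the series as follows: with the saddle point and the minima on both sides kept as optimised at B3LYP-D3(BJ)/def2-SVP, the barrier in electronic energy above the minimum at the reactant end of the path in the gas phase comes to 74.4 kcal/mol at B3LYP-D3(BJ)/def2-SVP, 74.0 kcal/mol at B3LYP/def2-SVP and 66.0 kcal/mol at M06-2X/def2-TZVP.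

What does each level give for the reaction energy? With the geometry's own level the calculation gives a reaction energy of 66.1 kcal/mol in electronic energy between the minima at the two ends of the path at B3LYP-D3(BJ)/def2-SVP in the gas phase. Next comes a reaction energy of 65.6 kcal/mol in electronic energy between the minima at the two ends of the path at B3LYP/def2-SVP//B3LYP-D3(BJ)/def2-SVP in the gas phase. The third level yields a reaction energy of 56.7 kcal/mol in electronic energy between the minima at the two ends of the path at M06-2X/def2-TZVP//B3LYP-D3(BJ)/def2-SVP in the gas phase.

Now the shifts of the barrier, in the same order of levels. As for the dispersion term, at B3LYP-D3(BJ)/def2-SVP, in electronic energy, the D3(BJ) dispersion term moves the barrier, counted from the minimum at the reactant end of the path, by 0.3 kcal/mol, which counts as about the same. As for the third level, in electronic energy in the gas phase, the change from B3LYP-D3(BJ)/def2-SVP to M06-2X/def2-TZVP//B3LYP-D3(BJ)/def2-SVP lowers the barrier, counted from the minimum at the reactant end of the path, by 8.4 kcal/mol.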